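How high is the barrier of the step `[BH3-:9][NH3+:5].COC(=O)CC[C:8](C)=[O:6]>>[BH2:9][NH2:5].COC(=O)CC[C@H:8](C)[OH:6]`, and what does its transition state look like?

The forecaster pictured one cyclic event in which H9 would pass from B9 to C8 and H5 would pass from N5 to O6. The forecaster reasoned that the opposite partial charges on the two hydrogens would make the transfer strongly cooperative. The forecaster expected the barrier to be much lower than for either single transfer alone. It thought the ester group too far from C8 to conjugate, and it judged that the group would act at most as a weak inductive acceptor. The forecaster expected the methyl group on C8 to make the ketone somewhat less reactive than an aldehyde. The forecaster inferred a figure for the barrier from these points. It reasoned that the hydride transfer would run ahead of the proton transfer, because the oxygen would become strongly basic only once carbon had accepted the hydride. The forecaster concluded that H5 should still be closer to N5 than to O6, and it guessed a figure for each of the two distances. The forecaster assumed an exothermic step with partly formed new bonds, and it concluded that the transition state would be early.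

The step drawn here, read from left to right, is a transfer of two hydrogens from an amine borane to a carbonyl group. Partner A is `[BH3-:9][NH3+:5]`, which bears H9, H5, N5 and B9, and partner B is `COC(=O)CC[C:8](C)=[O:6]`, which bears O6 and C8. In the first of these molecules B9 is bonded to N5, and each of the two atoms bears three hydrogens. The second has a methyl ester at one end of a chain, then two methylene groups, then C8, which bears a methyl group and is doubly bonded to O6. H5-O6 and H9-C8 form, and H5-N5 and B9-H9 break. C8-O6 drops to a single bond.

The first question is what kind of stationary point joins the two sides. The calculation locates a structure with a single imaginary frequency of 803i cm-1. Next come the frontier orbitals of the two molecules. The computed levels include the HOMO of partner A at -7.4 eV at B3LYP-D3(BJ)/def2-SVP and the LUMO of partner B at -0.6 eV at B3LYP-D3(BJ)/def2-SVP. The gap from the HOMO of partner B to the LUMO of partner A at B3LYP-D3(BJ)/def2-SVP, 7.1 eV, is larger than the gap from the HOMO of partner A to the LUMO of partner B at B3LYP-D3(BJ)/def2-SVP, 6.8 eV.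

The energy of the step comes next. Barriers are counted from the complex of the two partners; unless something else is named they are given in electronic energy, in the gas phase, at ωB97X-D/def2-TZVP//B3LYP-D3(BJ)/def2-SVP. For this step the calculation gives a barrier in electronic energy above the complex of the two partners at ωB97X-D/def2-TZVP//B3LYP-D3(BJ)/def2-SVP in the gas phase that comes to 18.2 kcal/mol. The blind forecast of 25.0 kcal/mol for the barrier in electronic energy above the complex of the two partners at ωB97X-D/def2-TZVP//B3LYP-D3(BJ)/def2-SVP in the gas phase came out 6.8 kcal/mol too high. The same path carries a reaction energy in electronic energy between the minima at the two ends of the path at ωB97X-D/def2-TZVP//B3LYP-D3(BJ)/def2-SVP in the gas phase that comes to -11.1 kcal/mol. Each partner pays for its deformation, and the electronic distortion energy of partner A at B3LYP-D3(BJ)/def2-SVP in the gas phase, 24.5 kcal/mol, is larger than that of partner B, 22.5 kcal/mol. Holding the two deformed molecules together is an electronic interaction energy of -49.8 kcal/mol between the two distorted partners at the transition state at B3LYP-D3(BJ)/def2-SVP in the gas phase.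

The geometry and the electron count are the remaining questions. Bond orders are Wiberg bond orders in the IAO basis and charges are IAO charges, at B3LYP-D3(BJ)/def2-SVP. Charge passes between the two molecules: partner A has given up 0.26 e of charge at the transition state, and partner B has taken up 0.26 e of charge at the transition state. Atom by atom, B9 carries a charge of -0.35 e on B9 at the reactant end of the path and a charge of -0.15 e on B9 at the transition state. O6 carries a charge of -0.43 e on O6 at the reactant end of the path and a charge of -0.56 e on O6 at the transition state.

Now the hydrogen moving between nitrogen and oxygen. In the optimised structures, N5 and H5 show an H5-N5 distance of 1.03 Å at the reactant end of the path and an H5-N5 distance of 1.17 Å at the transition state. The forecast of 1.15 Å for H5-N5 came out 0.02 Å too short, which counts as a hit. On the oxygen side the path holds an H5-O6 distance of 0.97 Å at the product end of the path and an H5-O6 distance of 1.34 Å at the transition state. The forecast of 1.45 Å for H5-O6 came out 0.11 Å too long. The other hydrogen moves between boron and carbon, and the computed geometry has a B9-H9 distance of 1.39 Å and an H9-C8 distance of 1.35 Å.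

The last question is how far each bond has come. For the hydrogen moving from boron to carbon, B9-H9 has covered 50% of the way to its product bond order, and H9-C8 has covered 48% of the way to its product bond order. For the hydrogen moving from nitrogen to oxygen, H5-N5 has covered 35% of the way to its product bond order, and H5-O6 has covered 36% of the way to its product bond order. B9-H9 is further along than H5-N5 at the transition state. The four forming and breaking bonds have made 42% of their change in bond order on average at the transition state. The blind forecast that the transition state would be early does not hold: this is a central transition state.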